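How far along its path does the saddle point of this step lie, how does that go with the reaction energy, and does this step go with its class?

Take the reactant end of the path, before any bond has started to change; the reaction as drawn, with its reacting atoms labelled, is `C[N:2](C)[C:4][CH2:6]F>>C[N:2](C)/[CH:4]=[CH:6]\F`.

As drawn, from left to right, this step is a 1,2-shift of hydrogen in a singlet carbene.

The reactant, `C[N:2](C)[C:4][CH2:6]F`, is the carbene, and its carbene centre is C4. As drawn, C4 has two neighbours, N2 and C6, and carries no hydrogen. N2 is the nitrogen of a dimethylamino group: besides C4 it bears two methyl groups, so this nitrogen sits directly on the carbene centre. C6 is the carbon next to C4. It has four neighbours: C4, a fluorine atom, the hydrogen H6 and a second hydrogen that has no label. The fluorine therefore sits on the carbon that holds H6, next to the carbene centre. Neither structure carries a formal charge as drawn.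

The product, `C[N:2](C)/[CH:4]=[CH:6]\F`, is an alkene, and C4 and C6 are its two doubly bonded carbons. C4 now bears N2 and the former H6, and C6 bears the fluorine and the unnamed hydrogen. The dimethylamino group is still on C4, and the fluorine is still on C6.

Reading one structure against the other gives the changes. H6 moves from C6 to C4: the H6-C6 bond breaks and the H6-C4 bond forms. That makes one bond formed and one broken, both to the same hydrogen, between two neighbouring carbons. C6-C4 is drawn as a single bond in the reactant and as a double bond in the product, so C6-C4 rises to a double bond. N2-C4 is drawn as a single bond at both ends. Counting neighbours, C4 goes from two to three and C6 from four to three. The two bonds to H6 are the pair to watch along the path.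

Counted from the minimum at the reactant end of the path, the energies are electronic, at B3LYP-D3(BJ)/def2-SVP in the gas phase; how far a bond has come is measured by the share made of its change in Wiberg bond order from end to end of the path.

26.2 kcal/mol is the barrier, -28.6 kcal/mol the reaction energy.

At the saddle point H6-C4 measures 1.34 Å (bond order 0.43) and H6-C6 measures 1.34 Å (bond order 0.46).

48%: so far, on the mean, the two forming and breaking bonds have come at the saddle point; over 74 steps of the class, computed alike, the median is 48%, and the middle eight tenths run from 38% to 52%: this step lies inside that span.

Of these steps the half with a reaction energy of -53.6 kcal/mol or under has its saddle points at a median of 44%, the other half at 51%: in this class the bonds have come less far at the saddle points of the more downhill steps; this step is of the less downhill half.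

Its class beside two others computed alike, in the order of their median reaction energies; each gives that median and the median of how far the bonds have come at the saddle points: this step's own class, 74 steps: -53.6 kcal/mol, 48%; 120 steps of the kind a propargyl Claisen-type [3,3]-sigmatropic rearrangement to an allene: -24.9 kcal/mol, 38%; 164 steps of the kind a [2+2] cycloreversion of a beta-lactone to a ketene and a carbonyl compound: +25.2 kcal/mol, 62%.

In this step's class the bonds have come within 10 points of the class's median in eight of ten or more of the steps: so much to allow for on a next step of the class; less far the more downhill that next step is.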